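`C/[C:5](N)=[C:4](\N)C[C:6](O)=[O:9]`

Four atoms make the ring in which everything changes at the saddle point: C4, C5, O9 and C6. The starting material is `C/[C:5](N)=[C:4](\N)C[C:6](O)=[O:9]`. C4 and C5 are the two alkene carbons, each bearing an amino group, C5 also a methyl group. C6 is the acid carbon, one methylene group away from C4, and O9 is its carbonyl oxygen. The product is `C[C:5]1(N)[O:9][C:6]2(O)C[C:4]21N`. Reading one against the other: C6-C4 forms, C5-O9 forms, C4-C5 drops to a single bond, and C6-O9 drops to a single bond. In the product the new four-membered ring of three carbons and one oxygen shares the C6-C4 bond with a three-membered carbon ring made of C4, C6 and the methylene carbon.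

Note to self on method: saddle point and both minima were optimised at B3LYP-D3(BJ)/def2-SVP, and every other level is a single point on those structures. Questions to keep in mind: how high is the barrier, and how does the number move when the level changes?

Convention for the energies: what follows is electronic energy at B3LYP-D3(BJ)/def2-SVP in the gas phase wherever nothing else is named, with each barrier counted from the minimum at the reactant end of the path.

Shifts come before the absolute values. For the dispersion term, at B3LYP-D3(BJ)/def2-SVP, in electronic energy, the D3(BJ) dispersion term moves the barrier, counted from the minimum at the reactant end of the path, by 0.6 kcal/mol, which counts as about the same. Next level: going from B3LYP-D3(BJ)/def2-SVP to M06-2X/def2-TZVP//B3LYP-D3(BJ)/def2-SVP, in electronic energy in the gas phase, moves the barrier, counted from the minimum at the reactant end of the path, by 0.4 kcal/mol, which counts as about the same. Then the third: going from B3LYP-D3(BJ)/def2-SVP to ωB97M-V/def2-TZVP//B3LYP-D3(BJ)/def2-SVP, in electronic energy in the gas phase, lowers the barrier, counted from the minimum at the reactant end of the path, by 1.7 kcal/mol.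

Now the barriers themselves, same order of levels. The calculation gives a barrier of 64.5 kcal/mol in electronic energy above the minimum at the reactant end of the path at B3LYP-D3(BJ)/def2-SVP in the gas phase. Leaving the dispersion term off, it gives a barrier of 65.1 kcal/mol in electronic energy above the minimum at the reactant end of the path at B3LYP/def2-SVP//B3LYP-D3(BJ)/def2-SVP in the gas phase. The next single point gives a barrier of 64.1 kcal/mol in electronic energy above the minimum at the reactant end of the path at M06-2X/def2-TZVP//B3LYP-D3(BJ)/def2-SVP in the gas phase. The remaining single point gives a barrier of 62.8 kcal/mol in electronic energy above the minimum at the reactant end of the path at ωB97M-V/def2-TZVP//B3LYP-D3(BJ)/def2-SVP in the gas phase.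

What about the energy of the bicyclic product against the open chain? The calculation gives a reaction energy in electronic energy between the minima at the two ends of the path at B3LYP-D3(BJ)/def2-SVP in the gas phase that comes to 50.9 kcal/mol. Next in the same order comes a reaction energy in electronic energy between the minima at the two ends of the path at B3LYP/def2-SVP//B3LYP-D3(BJ)/def2-SVP in the gas phase that comes to 50.8 kcal/mol. Then the calculation gives a reaction energy in electronic energy between the minima at the two ends of the path at M06-2X/def2-TZVP//B3LYP-D3(BJ)/def2-SVP in the gas phase that comes to 45.2 kcal/mol. The remaining entry is a reaction energy in electronic energy between the minima at the two ends of the path at ωB97M-V/def2-TZVP//B3LYP-D3(BJ)/def2-SVP in the gas phase that comes to 45.3 kcal/mol.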